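The bonds to make and break are all on this drawing: `N#Cc1ccc([C:6]#[N+:3][N-:8][C:5](C2CC2)=[O:9])cc1>>N#Cc1ccc(-[c:6]2[n:3][n:8][c:5](C3CC3)[o:9]2)cc1`. C6-O9 has to form, and no bond is drawn as breaking. The step drawn here, read from left to right, is a ring closure of an N-acyl nitrile imine to a 1,3,4-oxadiazole.

Let us read along the chain on the left: C6, N3, N8, C5, O9. C6 is triply bonded to N3, with a formal plus on N3 and a formal minus on N8. C6 also carries a benzene ring with a cyano group at the opposite ring position. C5 carries a cyclopropyl group and is doubly bonded to O9. The product holds a five-membered ring, so the two ends of our chain have to meet.

The new ring asks for other changes as well. C5-O9 drops to a single bond and N8-C5 rises to a double bond. C6-N3 starts as a triple bond on the left and ends as a ring bond on the right. Do these changes run alongside the new bond, or does one of them stand apart? And what happens to the charge on the two atoms that meet?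

Bond orders are Wiberg bond orders in the IAO basis and charges are IAO charges, at B3LYP-D3(BJ)/def2-SVP.

Let us go to the saddle point, which has a single imaginary frequency of 197i cm-1. The two ends of the chain stand apart there, with C6-O9 at 2.31 Å at the transition state. The finished ring has C6-O9 at 1.37 Å at the product end of the path. How much bond is present at the saddle point? The new contact carries C6-O9 with a bond order of 0.21 at the transition state. Around it we read N8-C5 with a bond order of 1.16, C6-N3 with a bond order of 2.18 and C5-O9 with a bond order of 1.63. C6-O9 stands at 16% of its change in bond order. The transition state is early. The path runs in one stage.

Now the charges on the two meeting atoms. At the carbon end we have C6 with a charge of 0.09 e at the reactant end of the path and C6 with a charge of 0.17 e at the transition state. At the oxygen end we have O9 with a charge of -0.47 e at the reactant end of the path and O9 with a charge of -0.45 e at the transition state.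

How high is the climb to this saddle point? What follows is free energy (low modes after Grimme, 1 atm) at ωB97M-V/def2-TZVP on geometries from B3LYP-D3(BJ)/def2-SVP in the gas phase, with each barrier counted from the reactant at its lowest located minimum, wherever nothing else is named. The calculation gives a barrier of 6.0 kcal/mol in free energy (low modes after Grimme, 1 atm) above the reactant at its lowest located minimum at ωB97M-V/def2-TZVP//B3LYP-D3(BJ)/def2-SVP in the gas phase. What does a continuum medium do to that climb? At B3LYP-D3(BJ)/def2-SVP, in electronic energy, the SMD (solvation model based on density) continuum model of acetonitrile in place of the gas phase raises the barrier, counted from the reactant at its lowest located minimum, by 1.9 kcal/mol. And a second medium? At B3LYP-D3(BJ)/def2-SVP, in electronic energy, the SMD (solvation model based on density) continuum model of toluene in place of the gas phase raises the barrier, counted from the reactant at its lowest located minimum, by 1.3 kcal/mol.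

And where does the step end? Our ring closure arrives at a -38.4 kcal/mol reaction energy in free energy (low modes after Grimme, 1 atm) between the reactant and the product, each at its lowest located minimum at ωB97M-V/def2-TZVP//B3LYP-D3(BJ)/def2-SVP in the gas phase.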